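Which bonds have to go, and which have to be made, in `COC(=O)[C:2]1=[C:8](c2cc(F)cc(F)c2)[CH2:6][O:4][C:9](=O)[CH2:5]1>>COC(=O)[C:2]([C:8](c1cc(F)cc(F)c1)=[CH2:6])=[CH2:5].O=[C:9]=[O:4]`? C5-C9 breaks, and C6-O4 breaks. Nothing new is joined, for every pair of atoms bonded in the products is already bonded in the reactant. What is made is bond order along existing links: C5-C2 rises to a double bond, C8-C6 rises to a double bond and O4-C9 rises to a double bond, while C2-C8 drops to a single bond. The reactant's central ring is six-membered. Going round it, one meets C2, which carries the ester group, then C8, which carries the difluorophenyl ring, then C6, O4, C9 and C5. C9 leaves with O4 and its own carbonyl oxygen.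

The step drawn here, read from left to right, is a retro-hetero-Diels-Alder loss of carbon dioxide from a 3,6-dihydro-2-pyranone to a diene.

How high is the saddle point between these structures? A sceptic answers with three questions of her own. Height above what, in which kind of energy, and by which method? Those have to be known before any figure means anything. Barriers are counted from the reactant at its lowest located minimum; unless something else is named they are given in electronic energy, in the gas phase, at ωB97M-V/def2-TZVP//B3LYP-D3(BJ)/def2-SVP. On that footing, the calculation arrives at a barrier of 49.1 kcal/mol in electronic energy above the reactant at its lowest located minimum at ωB97M-V/def2-TZVP//B3LYP-D3(BJ)/def2-SVP in the gas phase.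

Is that starting point the one available? The minimum at the reactant end of the path is a starting point of its own. There the same saddle point carries a barrier of 48.5 kcal/mol in electronic energy above the minimum at the reactant end of the path at ωB97M-V/def2-TZVP//B3LYP-D3(BJ)/def2-SVP in the gas phase.

Next comes the method. What happens to the figure when the geometries stay fixed and the energy alone is evaluated anew? On the geometries optimised at B3LYP-D3(BJ)/def2-SVP, the saddle point's and those of the minima on both sides, the barrier in electronic energy above the reactant at its lowest located minimum in the gas phase comes to 43.6 kcal/mol at B3LYP-D3(BJ)/def2-SVP, 43.1 kcal/mol at B3LYP/6-31G(d), 50.0 kcal/mol at M06-2X/6-311+G(d,p), 47.5 kcal/mol at ωB97X-D/6-311+G(d,p) and 49.1 kcal/mol at ωB97M-V/def2-TZVP.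

What does each swap do on its own, set against the level that produced the geometries? Take them one at a time. For the first swap, in electronic energy in the gas phase, the change from B3LYP-D3(BJ)/def2-SVP to B3LYP/6-31G(d)//B3LYP-D3(BJ)/def2-SVP moves the barrier, counted from the reactant at its lowest located minimum, by 0.4 kcal/mol, which counts as about the same. For the second, in electronic energy in the gas phase, the change from B3LYP-D3(BJ)/def2-SVP to M06-2X/6-311+G(d,p)//B3LYP-D3(BJ)/def2-SVP raises the barrier, counted from the reactant at its lowest located minimum, by 6.4 kcal/mol. For the third, in electronic energy in the gas phase, the change from B3LYP-D3(BJ)/def2-SVP to ωB97X-D/6-311+G(d,p)//B3LYP-D3(BJ)/def2-SVP raises the barrier, counted from the reactant at its lowest located minimum, by 3.9 kcal/mol.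

One question remains: where does the step lead? It ends at the diene `C=C(C(=C)c1cc(F)cc(F)c1)C(=O)OC` and `O=C=O`. For this pair of ends, the calculation first has a -2.9 kcal/mol reaction energy in electronic energy between the minima at the two ends of the path at B3LYP-D3(BJ)/def2-SVP in the gas phase. The second figure for the same pair is a -2.2 kcal/mol reaction energy in electronic energy between the minima at the two ends of the path at ωB97M-V/def2-TZVP//B3LYP-D3(BJ)/def2-SVP in the gas phase.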